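The anion `[O:4]=[C:2]([N-:9][Br:7])[c:6]1cccc(Cl)c1` offers a compact case, and much of it can be read off the drawing. N9 bears the formal negative charge and also the bromine Br7. N9 is joined to the carbonyl carbon C2, which carries O4. C2 is bonded to the ring carbon C6, and a chlorine sits on the ring, meta to C6. The step as drawn is `Clc1ccc[c:6]([C:2](=[O:4])[N-:9][Br:7])c1>>Clc1ccc[c:6]([N:9]=[C:2]=[O:4])c1.[Br-:7]`.

As drawn, from left to right, this step is a Hofmann rearrangement of an N-haloamide anion to an isocyanate and a halide ion.

Three bonds form or break in the drawing: C6-N9 forms, while C6-C2 and N9-Br7 break. The ring passes from C2 to N9, and C2-N9 rises to a double bond. The drawing fixes that list of bonds and leaves the rest open. The charges are IAO charges and the bond orders are of Wiberg's kind, in the IAO basis, at B3LYP-D3(BJ)/ma-def2-SVP (with p functions on hydrogen).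

Two questions can be put to the structures alone, and the blind forecaster addressed both. The forecaster reasoned that the chlorine would withdraw density from the ring and make it a poorer migrator than plain phenyl. It judged that this would raise the barrier. The forecaster reasoned that a long and weak nitrogen-bromine bond would stretch readily, so that the loss of bromide should run ahead of the migration of the ring. The forecaster pictured a transition state with N9-Br7 stretched well beyond its normal length. It expected C6-N9 to be still long at that point, with the ring bridging between C2 and N9. The forecaster concluded that N9-Br7 would be further along in bond order than C6-N9.

How long are the three bonds at the saddle point? The optimised structure has lengths of 1.92 Å for C6-N9 and 1.62 Å for C6-C2 and 2.56 Å for N9-Br7 at the transition state. The forecast of 2.05 Å for C6-N9 came out 0.13 Å too long, which counts as a hit. The forecast of 2.45 Å for N9-Br7 came out 0.11 Å too short, which counts as a hit. These values are framed on one side by C6-C2 at 1.53 Å at the reactant end of the path and N9-Br7 at 1.93 Å. For the new bond, the other side of the frame is C6-N9 at 1.39 Å at the product end of the path.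

Lengths of different bonds are hard to compare directly, and bond orders offer a common scale. N9-Br7 has covered 66% of the way to its product bond order at the transition state, while C6-N9 has covered 33% of the way to its product bond order. For the carbon that the ring leaves, C6-C2 has covered 32% of the way to its product bond order. The blind forecast that N9-Br7 would be further along than C6-N9 at the transition state holds: at the transition state, N9-Br7 is further along than C6-N9. Regarding the sequence along the whole path, along the path N9-Br7 changes before C6-N9, and along the path C6-C2 lags behind N9-Br7. The atoms of the unit that becomes the isocyanate show a C2-N9 bond order of 1.65 at the transition state and an O4-C2 bond order of 1.59.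

What do the two ends of the breaking bond carry in charge? The bromine has a charge of -0.06 e on Br7 at the reactant end of the path, and the saddle point brings a charge of -0.70 e on Br7 at the transition state. The nitrogen has a charge of -0.58 e on N9 at the reactant end of the path, and the saddle point brings a charge of -0.35 e on N9 at the transition state.

Where does this place the saddle point overall? On average the three forming and breaking bonds stand at 44% of their change in bond order, and the transition state is central. The path runs in one stage.

How high does the path climb, and how much depends on the functional? Barriers are counted from the minimum at the reactant end of the path; unless something else is named they are given in electronic energy, in a conductor-like polarizable continuum model of water, at ωB97M-V/def2-TZVP//B3LYP-D3(BJ)/ma-def2-SVP (with p functions on hydrogen); the geometries were optimised in that medium too. The barrier in electronic energy above the minimum at the reactant end of the path in a conductor-like polarizable continuum model of water, always with the saddle point and the minima on both sides as optimised at B3LYP-D3(BJ)/ma-def2-SVP (with p functions on hydrogen), comes to 16.5 kcal/mol at B3LYP-D3(BJ)/ma-def2-SVP (with p functions on hydrogen), 20.3 kcal/mol at M06-2X/def2-TZVP, 18.1 kcal/mol at PBE0-D3(BJ)/def2-TZVP, 19.5 kcal/mol at ωB97X-D/def2-TZVP and 20.5 kcal/mol at ωB97M-V/def2-TZVP. The blind forecast of 21.0 kcal/mol for the barrier in electronic energy above the minimum at the reactant end of the path at ωB97M-V/def2-TZVP//B3LYP-D3(BJ)/ma-def2-SVP (with p functions on hydrogen) in a conductor-like polarizable continuum model of water came out 0.5 kcal/mol too high, which counts as a hit. The continuum itself also enters the figure: going from the gas phase to a conductor-like polarizable continuum model of water at B3LYP-D3(BJ)/ma-def2-SVP (with p functions on hydrogen), both on the geometries optimised in a conductor-like polarizable continuum model of water, in electronic energy, lowers the barrier, counted from the reactant at its lowest located minimum, by 6.4 kcal/mol.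

It remains to ask where the step ends. The path closes with a reaction energy of -39.7 kcal/mol in electronic energy between the minima at the two ends of the path at ωB97M-V/def2-TZVP//B3LYP-D3(BJ)/ma-def2-SVP (with p functions on hydrogen) in a conductor-like polarizable continuum model of water.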